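Student: If I put a methyl group on the carbon that is handed from nitrogen to oxygen, what happens to the barrier and to the transition state?

Tutor: Begin with the one change. In `C[C:2](C)([OH:7])[NH:6][CH3:3]` the carbon C3 is a methyl group on N6. In `C[CH2:3][NH:6][C:2](C)(C)[OH:7]` one hydrogen on C3 is replaced by a methyl group, and everything else is as before. The varied group sits directly on a reacting atom: C3-N6 breaks and C3-O7 forms, both at C3. Besides these, C2-O7 breaks, and C2-N6 rises to a double bond. The hydrogen member gives `C[C:2](C)=[NH:6]` and `[CH3:3][OH:7]`, the methyl member the same imine and `C[CH2:3][OH:7]`. The reacting atoms C2, N6, C3 and O7 form a ring of four atoms at the transition state. How high is the barrier in each case, and what does the saddle point look like around C3?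

For the energies, energies are given in electronic energy at B3LYP-D3/TZVP in the gas phase, unless something else is named, and a barrier is counted from the reactant as the data set optimised it on its own. The energies are the RGD1 data set's own, at B3LYP-D3/TZVP; the set assigned each saddle point to its reaction with a trained classifier and reports no path followed from any of them at a DFT level; bond orders and charges are ours, at B3LYP-D3(BJ)/def2-SVP on the data set's geometries. In the calculation, going from the hydrogen member to the methyl member lowers the barrier in electronic energy at B3LYP-D3/TZVP in the gas phase (above the reactant as the data set optimised it on its own) by 2.0 kcal/mol, from 90.0 kcal/mol to 88.0 kcal/mol. On the products' side, the reaction energy in electronic energy at B3LYP-D3/TZVP in the gas phase (between the molecules of the two sides, each as the data set optimised it on its own) for the methyl member, 13.6 kcal/mol, is lower than that for the hydrogen member, 15.5 kcal/mol.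

Now the two saddle points, side by side. A word on definitions: bond orders are Wiberg bond orders in the IAO basis and charges are IAO charges, at B3LYP-D3(BJ)/def2-SVP on the data set's geometries. As to position, the transition state is central in both members. The bond to ask about at C3 is the one to nitrogen: C3-N6 at the transition state of the methyl member, 2.38 Å, is longer than that bond at the transition state of the hydrogen member, 2.29 Å. Then the new bond to oxygen: C3-O7 at the transition state of the hydrogen member, 1.98 Å, is shorter than that bond at the transition state of the methyl member, 2.04 Å. Within the methyl member, at the transition state of the methyl member, C3-N6 is further along than C3-O7, and at the transition state of the methyl member, C3-N6 is further along than C2-O7.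

What charge sits on the carbon held between nitrogen and oxygen? The computed charges say that the charge on C3 at the transition state of the hydrogen member, -0.22 e, is more negative than that at the transition state of the methyl member, -0.05 e. On the oxygen, the charge on O7 at the transition state of the methyl member, -0.53 e, is more negative than that at the transition state of the hydrogen member, -0.50 e. The nitrogen carries -0.59 e on N6 at the transition state of the hydrogen member and -0.61 e on N6 at the transition state of the methyl member. Away from C3, the two members are about the same in the C2-O7 distance and the charge on C2, all at the transition state.

Which C3-N6 distance goes with which barrier in this pair? In this pair the lower barrier in electronic energy at B3LYP-D3/TZVP in the gas phase goes with the longer C3-N6 distance at the transition state.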